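Picture what the forecaster had to work with: the two drawn structures, the bonds that change, and nothing that a calculation gives out. You can put yourself in the same seat. The reactant is `CC[C-:7]=[O+:9][CH:1]=O`, the product `CC[C:7](=[O:9])[CH:1]=O`. In the reactant C7 carries an ethyl group and a formal negative charge, O9 carries a formal positive charge, and the formyl carbon C1 hangs on O9. In the product C1 hangs on C7. What has to happen between the two drawings? O9-C1 breaks and C7-C1 forms. The three reacting atoms make a ring of three at the transition state.

How did the reasoning go from there? The forecaster pictured the reactant as a high-energy species with a lone pair on C7. It reasoned that the product, with its two carbonyl groups side by side, would be very much more stable. The forecaster thought the formyl group should migrate readily, because its carbon could take up electron density from C7 while bound to oxygen. The barrier was therefore expected to be low. The forecaster inferred that a step releasing so much energy should have an early transition state. The breaking bond to oxygen was expected to be stretched only a little beyond its usual single-bond length, and the new carbon-carbon contact was expected to be long.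

The data set of Grambow, Pattanaik and Green gives the saddle point and the energies at ωB97X-D3/def2-TZVP: electronic energies in the gas phase, each side as the set optimised it. Ours, at B3LYP-D3(BJ)/def2-SVP on the set's geometries, are the bond orders (Wiberg, IAO basis), the IAO charges and any energy named at that level. The set checked that the motion of the imaginary mode fits the bonds that change, and it reports no path followed down from the saddle point. In the set the step runs the other way round, from the side told here as the product; the barrier at the set's level is counted from the set's own energies of the saddle point and of the side told here as the reactant.

Take the geometry before the energies. Where does the breaking bond stand? The optimised structures have O9-C1 at 1.40 Å in the reactant and O9-C1 at 1.52 Å at the transition state. On that length: the forecast of 1.52 Å for O9-C1 is exactly the calculated value and counts as a hit. Now look at the other side of the three-membered ring. For the forming bond the calculation finds C7-C1 at 1.83 Å, to set beside C7-C1 at 1.54 Å in the product. The blind forecast of 2.05 Å for C7-C1 at the transition state is 0.22 Å longer than the calculated value.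

Lengths are one measure; what do the bond orders say? The saddle point shows a bond order of 0.65 for O9-C1 and a bond order of 0.45 for C7-C1. The third side of the ring has a bond order of 1.52 for C7-O9. As shares of each bond's change: O9-C1 has made 32% of its change in bond order, and C7-C1 has made 48% of its change in bond order. One figure for the pair is also to hand: on average the two forming and breaking bonds stand at 40% of their change in bond order. As to where the saddle point sits between the two sides, the blind forecast that the transition state would be early does not hold: the transition state is central.

You may want a glance at the charges too. C7 carries -0.02 e on C7 in the reactant and 0.12 e on C7 at the transition state. On the migrating carbon you find 0.43 e on C1 in the reactant and 0.36 e on C1 at the transition state.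

Now the energies. How do the two sides compare? The computed energies yield a reaction energy that comes to -55.6 kcal/mol. For the way back that means a 61.7 kcal/mol reverse barrier above the product. And how high is the climb in the direction you have been reading? The saddle point stands as a 6.2 kcal/mol barrier above the reactant. For this height, the blind forecast of 11.0 kcal/mol for the barrier lies 4.8 kcal/mol over the calculated value. A second calculation, at the more reliable ωB97M-V/def2-TZVP//B3LYP-D3(BJ)/def2-SVP, gives this step a reaction energy of -48.2 kcal/mol.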